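The question is which bonds change in `C[S:1]C(F)(F)F.COc1ccc([C:3](=[O:9])[O:2][OH:8])cc1>>C[S@:1](C(F)(F)F)=[O:8].COc1ccc([C:3]([OH:9])=[O:2])cc1` and how high the barrier of that step is.

Start with the groups on the reacting atoms. In the sulfide `C[S:1]C(F)(F)F` the sulfur S1 carries two groups, a methyl group and a trifluoromethyl group, and as drawn it has two lone pairs and no bond to oxygen. In the peroxy acid `COc1ccc([C:3](=[O:9])[O:2][OH:8])cc1` a chain runs out from the benzene ring through C3, O2 and O8 to H8. C3 also carries the doubly bonded O9, and a methoxy group stands on the ring para to C3. O2 and O8 are joined by a single oxygen-oxygen bond, and the terminal oxygen O8 is bonded to O2 and H8.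

Now compare the two sides. In `C[S@@:1](=[O:8])C(F)(F)F` the sulfur S1 carries O8 beside its two original groups. With these three groups and a lone pair, S1 has four different substituents, and the product is drawn with one configuration at sulfur. In `COc1ccc([C:3](=[O:2])[OH:9])cc1` C3 carries a doubly bonded O2 and a hydroxyl group made of O9 and the former H8. So O8 has passed from the peroxy group to sulfur, H8 has passed to O9, and the two oxygens on C3 have exchanged roles: the former peroxide oxygen O2 is the carbonyl oxygen, and the former carbonyl oxygen O9 is the hydroxyl oxygen.

In curved arrows on the drawn structures, a lone pair of S1 goes to O8, the pair of O8-O2 goes into O2-C3, the double-bond pair of C3-O9 goes onto O9, a lone pair of O9 goes to H8, and the pair of O8-H8 stays on O8. The calculation has all of these changes in one step, over one saddle point.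

Each number in a solvent rests on single points at the gas-phase geometries, in electronic energy at B3LYP-D3(BJ)/def2-SVP, and is set against the gas phase; the barrier is counted from the complex of the two partners; up to 0.5 kcal/mol counts as about the same. The calculation gives a barrier of 20.6 kcal/mol in the gas phase for the transfer of O8 to S1. In acetonitrile the conductor-like model lowers the barrier by 5.6 kcal/mol and SMD lowers it by 3.3 kcal/mol. In toluene the conductor-like model lowers the barrier by 2.8 kcal/mol and SMD lowers it by 1.3 kcal/mol. Of the two solvents in the conductor-like model, acetonitrile gives the lower barrier, by 2.8 kcal/mol. The charges are IAO charges. The named atoms as drawn are S1 of the sulfide and C3, O2, O8, H8 and O9 of the peroxy acid group, where S1-O8 forms, H8-O9 forms, O8-H8 breaks, O8-O2 breaks, O2-C3 rises to a double bond and C3-O9 drops to a single bond. The named atoms bear 0.78 e more charge, whatever its sign, at the transition state than at the reactant end of the path. Of every 100 steps computed alike whose named atoms bear over 0.10 e more charge, signs aside, at the transition state, acetonitrile in the conductor-like model lowers the barrier in 62, leaves it about the same in 21 and raises it in 17: this step is one of the 62 with the lower barrier; in SMD acetonitrile lowers this step's barrier.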